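In `CC[S:1]([CH2:4][CH3:8])=[N:5]C(=O)c1ccoc1>>[CH2:8]=[CH2:4].CC[S:1][NH:5]C(=O)c1ccoc1`, which of H8-N5, H8-C8 and C4-S1 has to be made, which has to be broken, and what does the step come to between its two sides?

As drawn, from left to right, this step is a syn elimination of a sulfilimine over five centres, the nitrogen taking the beta hydrogen, giving an alkene and a sulfenamide.

Start with those three bonds, read straight off the two sides. H8-N5 forms: it is new on the right and absent on the left. H8-C8 breaks, and C4-S1 breaks. C8-C4 rises to a double bond. The left side holds one molecule, `CC[S:1]([CH2:4][CH3:8])=[N:5]C(=O)c1ccoc1`. Its sulfur, S1, bears two ethyl groups and a double bond to the nitrogen N5, and one of those ethyl groups is the reacting one: C4 is its methylene carbon, bound to S1, and C8 is its methyl carbon, which carries H8. N5 carries an acyl group, whose carbonyl carbon is bound to a furan ring. The right side holds two molecules. One is ethene, `[CH2:8]=[CH2:4]`, made of C8 and C4. The other is the sulfenamide `CC[S:1][NH:5]C(=O)c1ccoc1`. In it the sulfur carries one ethyl group, the sulfur-nitrogen bond is drawn single, and the former H8 stands on N5 beside the acyl group. The five centres are S1, C4, C8, H8 and N5.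

Both reaction energies are differences between the separate, relaxed molecules of the two sides, product side less reactant side; the class is one in which one molecule becomes two; everything here is at B3LYP-D3(BJ)/def2-SVP in the gas phase, the geometries and harmonic frequencies too; free energies are for ideal gases at 298.15 K, each species at 1 atm; the entropy term of a correction is minus that temperature times the change of entropy, so a loss of entropy gives it a plus sign. In electronic energy the reaction energy is 2.3 kcal/mol, in free energy -11.5 kcal/mol: this step's correction comes to -13.8 kcal/mol. The entropy term alone comes to -12.0 kcal/mol: two molecules move and turn freely where one did, and what was vibration is now free motion; the rest of the correction, -1.8 kcal/mol, is zero-point energy and thermal enthalpy. For the 8,900 computed steps of whatever class in which one molecule becomes two, the largest with 27 non-hydrogen atoms, the corrections have -15.2 kcal/mol as their median, and four in five of them lie from -17.1 kcal/mol to -13.4 kcal/mol; so the rule by the count of molecules reads, for a step of no known class: its electronic reaction energy less 15.2 kcal/mol, with 1.9 kcal/mol as the margin. That margin comes from the steps counted, most of which lose a small molecule, and does not hold for every class: many steps that split a molecule take off about 18 kcal/mol. -13.7 kcal/mol is the median correction of 95 counted steps of this one class; four in five of them lie from -15.0 kcal/mol to -13.3 kcal/mol; the step told here stands inside that range. For a further step of the class: take 13.7 kcal/mol off its electronic reaction energy to obtain the one in free energy; margin 1.3 kcal/mol, that range's farthest reach from its median, which covers at least four in five of the counted steps; neither margin says how accurate a reaction energy is at this level: each measures the spread of the correction. Worked on this step, the rule by the count of molecules gives -12.9 kcal/mol; the calculation has -11.5 kcal/mol; the two lie 1.4 kcal/mol apart, inside the count's margin of 1.9 kcal/mol. With the class known, 2.3 kcal/mol less 13.7 kcal/mol comes to -11.4 kcal/mol, which leaves 0.1 kcal/mol to the computed -11.5 kcal/mol, inside the class's margin of 1.3 kcal/mol; here the class's rule comes nearer.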